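`C[Se@@:4](=[O:2])[CH2:7]/[CH:5]=[CH:9]/C1CCCC1`

C9-O2 is the bond to be made and C7-Se4 the bond to be broken in `C[Se@@:4](=[O:2])[CH2:7]/[CH:5]=[CH:9]/C1CCCC1>>C[Se:4][O:2][C@@H:9](C1CCCC1)[CH:5]=[CH2:7]`. The step drawn here, read from left to right, is a [2,3]-sigmatropic rearrangement of an allylic sulfoxide or selenoxide (the Mislow-Evans type).

What is the reactant? It is an allylic selenoxide. Se4 carries three groups: a methyl group, the oxygen O2 on a double bond, and the methylene carbon C7. As drawn, Se4 is a stereocentre.

What does the carbon chain look like? C7 bears two hydrogens and is joined to C5. C5 bears one hydrogen and is joined to C9 by a double bond, drawn trans. C9 bears one hydrogen and a cyclopentyl ring. The three carbons C7, C5 and C9 make up the allyl unit, with selenium on C7 at one end and the ring on C9 at the other.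

Which other bonds change? C5-C7 rises to a double bond. C9-C5 drops to a single bond. Se4-O2 drops to a single bond. The methyl group on selenium and the cyclopentyl ring belong to none of these changes.

Which atoms take part at the saddle point? There the reacting atoms Se4, O2, C9, C5 and C7 form a ring of five atoms.

What is new in the product? C9 now bears O2, the cyclopentyl ring, one hydrogen and C5, and as drawn it is a stereocentre. C7 is a methylene end on a terminal alkene. Se4 bears the methyl group and O2 alone.

Geometries from B3LYP-D3(BJ)/def2-SVP; on them electronic energies in the gas phase, barriers from the reactant at its lowest located minimum. 15.2 kcal/mol at M06-2X/def2-TZVP, 15.1 kcal/mol at ωB97M-V/def2-TZVP: this step's barrier moves by -0.1 kcal/mol between the two. Eight of ten of the 99 steps of its class computed alike show a move between -0.2 kcal/mol and +1.0 kcal/mol, with a median of +0.4 kcal/mol: this step lies inside that span. A small median move, +0.4 kcal/mol: what counts on a next step of this class computed alike is the allowance, 0.6 kcal/mol around the barrier at M06-2X/def2-TZVP with the median added: it held in eight of ten or more of these steps. On this step itself 15.2 kcal/mol with the median added gives 15.6 kcal/mol, 0.5 kcal/mol from the 15.1 kcal/mol at ωB97M-V/def2-TZVP: within that allowance; without the median added the miss is 0.1 kcal/mol; this step is itself among the 99 steps counted.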